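On the left of the step stand two molecules. In the nitrone `C/[CH:7]=[N+:1](/C)[O-:3]`, C7 bears a methyl group and one hydrogen, N1 bears a methyl group and the formal positive charge, and O3 bears the formal negative charge. The methyl groups on C7 and N1 are drawn on opposite sides of the C7-N1 double bond. In the second molecule, `COC(=O)[C:8](C(F)(F)F)=[O:9]`, the reacting carbonyl carbon C8 bears a trifluoromethyl group and a methoxycarbonyl group, and O9 is its doubly bonded oxygen. On the right stands one molecule, `COC(=O)[C@:8]1(C(F)(F)F)[O:3][N:1](C)[C@@H:7](C)[O:9]1`.

The step drawn here, read from left to right, is a 1,3-dipolar cycloaddition of a nitrone to a carbonyl group.

Which bonds are new on the product side? C7-O9 forms, joining the carbon of the nitrone to the carbonyl oxygen. O3-C8 forms, joining the oxygen of the nitrone to the carbonyl carbon. The product holds one five-membered ring, made up of two carbons, two oxygens and one nitrogen.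

Which bonds are gone? The drawing breaks no bond outright. C7-N1 drops to a single bond, and O9-C8 drops to a single bond.

What becomes of the formal charges? N1 and O3 carry none in the product.

What is new at the two reacting carbons? C7 and C8 each have three neighbours on the left and four on the right, and both are drawn as stereocentres in the product.

In this class two molecules become one; geometries, harmonic frequencies and energies are all computed at B3LYP-D3(BJ)/def2-SVP in the gas phase; each reaction energy is the difference between the separate, relaxed molecules of the two sides: what the product side has, less what the reactant side has. The electronic reaction energy of this step, -24.7 kcal/mol, becomes -21.2 kcal/mol with zero-point energy: the correction amounts to +3.5 kcal/mol. Every vibration keeps some energy even at absolute zero, its zero-point energy; two molecules end as one, so free motion has turned into further vibrations, and the product side holds more zero-point energy. Across all classes, over 22,029 computed steps in which two molecules become one (none larger than 28 non-hydrogen atoms), +4.5 kcal/mol is the median correction, and from +3.4 kcal/mol to +5.6 kcal/mol lie four in five; a step of an unknown class can go by this: add 4.5 kcal/mol to its electronic reaction energy, give or take 1.1 kcal/mol. That margin comes from the classes counted, most of them cycloadditions, and holds less often outside them. Within the class, over 36 counted steps, the correction has its median at +3.9 kcal/mol; +3.4 kcal/mol to +4.5 kcal/mol holds four of five; this step's own correction lies inside that range. To estimate the reaction energy with zero-point energy of a further step of this class, add 3.9 kcal/mol to its electronic reaction energy and allow 0.6 kcal/mol, that range's farthest reach from its median; such a margin covers the correction alone and says nothing of how accurate either reaction energy is. On this step the coarser rule gives -20.2 kcal/mol against -21.2 kcal/mol computed: 1.0 kcal/mol apart, inside the coarser rule's margin of 1.1 kcal/mol. With the class known, -24.7 kcal/mol plus 3.9 kcal/mol comes to -20.8 kcal/mol, which leaves 0.4 kcal/mol to the computed -21.2 kcal/mol, inside the class's margin of 0.6 kcal/mol; here the class's rule comes nearer.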